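Two bonds have to be made in `Fc1ccccc1[C:8]#[N+:1][CH2-:5].COC(=O)[C:3]#[N:9]>>COC(=O)[C:3]1=[N:9][CH2:5][N:1]=[C:8]1c1ccccc1F`: C8-C3 and C5-N9. No bond is drawn as broken. Take the partners one at a time. In `[CH2-:5][N+:1]#[C:8]c1ccccc1F` the atom C8 carries the fluorinated benzene ring and is joined to N1, and N1 in turn is joined to the methylene carbon C5. N1 bears a formal plus charge and C5 a formal minus charge. In `COC(=O)[C:3]#[N:9]` the atom C3 carries the ester group and is joined by a triple bond to N9. The end atoms of the chain, C8 and C5, have to reach the two atoms of the cyano group: C8 goes to C3, and C5 goes to N9. C3-N9 and N1-C8 are each drawn triple on the left and double on the right. The product `COC(=O)[C:3]1=[N:9][CH2:5][N:1]=[C:8]1c1ccccc1F` has a five-membered ring, with the ester group and the fluorinated benzene ring on neighbouring ring carbons and a methylene group between the two ring nitrogens. The new bonds C8-C3 and C5-N9 close that ring, whose atoms run C3, N9, C5, N1 and C8.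

The step drawn here, read from left to right, is a 1,3-dipolar cycloaddition of a nitrile ylide to a cyano group.

What I want from the calculation is three things: where the transition state lies, how high the barrier is, and how far the new bonds have come there. Unless something else is named, an energy here is an electronic energy at B3LYP-D3(BJ)/def2-SVP in the gas phase and a barrier is counted from the complex of the two partners. By bond order is meant the Wiberg bond order in the IAO basis.

Take the atoms C8 and C3, and C5 and N9: the point at 2% of the stretch of the path in which the bonds change has an electronic energy at B3LYP-D3(BJ)/def2-SVP in the gas phase of 2.7 kcal/mol above the complex of the two partners, with 2.58 Å for C8-C3 (bond order 0.08), 2.75 Å for C5-N9 (0.07).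

Where does the transition state lie? The transition state comes at 37% of the stretch of the path in which the bonds change.

How high is the climb to it? The calculation finds a barrier that comes to 6.2 kcal/mol above the complex of the two partners, in electronic energy at B3LYP-D3(BJ)/def2-SVP in the gas phase, next to a barrier that comes to 7.0 kcal/mol above the complex of the two partners, in electronic energy at ωB97M-V/def2-TZVP//B3LYP-D3(BJ)/def2-SVP in the gas phase.

How far have the two new bonds come at that point? The two forming bonds have made 23% of their change in bond order at the transition state, on average: by that measure (under 40% early, over 60% late) it is early; where it lies on the way, in per cent of the stretch, is another measure. Along the path the bonds change in one stage.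

Now look again at C8 and C3, and at C5 and N9: the point at 98% of the stretch of the path in which the bonds change has an electronic energy at B3LYP-D3(BJ)/def2-SVP in the gas phase of 44.2 kcal/mol below the complex of the two partners, with 1.60 Å for C8-C3 (bond order 0.96), 1.52 Å for C5-N9 (0.97).

The path goes on beyond the point at 98% of that stretch: the energy there is still 9.8 kcal/mol above the minimum at the product end of the path. For the whole step the calculation gives a reaction energy that comes to -54.0 kcal/mol between the minima at the two ends of the path, in electronic energy at B3LYP-D3(BJ)/def2-SVP in the gas phase.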